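Which groups sit at the reacting atoms? In pyruvamide, `CC(=O)[C:4](N)=[O:6]`, the carbonyl carbon C4 is the carbon of a primary amide: it carries an amino group with two hydrogens on its nitrogen, and an acetyl group, whose own carbonyl carbon is bonded directly to C4. Its double bond runs to O6. In dimethyl ether, `C[O:1][CH3:9]`, the oxygen O1 carries two methyl groups, and the carbon of one of them is labelled C9. Neither molecule carries a formal charge. The step is drawn as `CC(=O)[C:4](N)=[O:6].C[O:1][CH3:9]>>CC(=O)[C:4](N)([O:6][CH3:9])[O:1]C`.

The class of this step gathers steps that start from two molecules, drawn from a public data set and recomputed alike, in each of which, as here, two carbon-oxygen bonds form, a carbon-oxygen bond breaks and a carbon-oxygen double bond becomes a single bond. For the class it counts which bonds change and which of them share an atom, nothing else in the molecules; no member has more than 10 non-hydrogen atoms.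

What happens between the labelled atoms? O1-C4 forms, joining the ether oxygen to the carbonyl carbon. C9-O1 breaks, and the methyl group of C9 is lost from O1. C9-O6 forms, placing that methyl group on the carbonyl oxygen of the amide. C4-O6 drops to a single bond.

How are these changes linked? Each of O1, C4, O6 and C9 stands in two of the four changing bonds. At the saddle point the reacting atoms form a ring of four atoms.

What is new in the product? In `[CH3:9][O:6][C:4](N)([O:1]C)C(C)=O`, C4 bears two methoxy groups, one through O1 and one through O6, beside its amino and acetyl groups.

Barriers from the separated molecules, in electronic energy, in the gas phase, on geometries optimised at B3LYP-D3(BJ)/def2-SVP. -6.1 kcal/mol: by so much this step's barrier moves from B3LYP/def2-SVP, 77.0 kcal/mol, to B3LYP-D3(BJ)/def2-SVP, 70.9 kcal/mol. Over 102 steps of the class, computed alike, that change has a median of -4.5 kcal/mol; its middle eight tenths run from -6.0 kcal/mol to -3.7 kcal/mol: this step lies under the lower end of that span. The barrier at B3LYP/def2-SVP with the class's median added came within 1.5 kcal/mol of the barrier at B3LYP-D3(BJ)/def2-SVP in eight of ten or more of these steps: allow for as much on a next step of the class. Taken as it is, this step's barrier at B3LYP/def2-SVP misses the one at B3LYP-D3(BJ)/def2-SVP by 6.1 kcal/mol; with the median added the sum reads 72.5 kcal/mol and misses by 1.6 kcal/mol: outside the allowance. This step is one of the 102 steps counted.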